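`Br[C:4]1=[CH:5][CH:7]=[CH:3][C@@H:8]1[SiH3:1]`

The bonds to be made and broken, Si1-C3 and Si1-C8, are read from the two sides of the reaction `Br[C:4]1=[CH:5][CH:7]=[CH:3][C@@H:8]1[SiH3:1]>>Br[C:4]1=[CH:8][C@@H:3]([SiH3:1])[CH:7]=[CH:5]1`. The step drawn here, read from left to right, is a [1,5]-sigmatropic shift of a silyl group around a cyclopentadiene ring. The reactant is a five-membered all-carbon ring, closed through C8, C4, C5, C7 and C3. C8 is its one saturated ring carbon: it bears the silyl group, through Si1, and one hydrogen, and it is bonded to C3 and C4 in the ring. C4 bears the bromine, and C3, C5 and C7 bear one hydrogen each. The two double bonds as drawn are C5-C4 and C3-C7, joined by the single bond C7-C5. Of the two ring neighbours of C8, the one that receives silicon is C3, the carbon with hydrogen; C4 keeps its bromine and takes up no silyl group. Si1-C8 breaks and Si1-C3 forms. C3-C7 drops to a single bond and C5-C4 drops to a single bond; C8-C4 rises to a double bond and C7-C5 rises to a double bond. Silicon keeps its three hydrogens, and no carbon-hydrogen or carbon-bromine bond changes. The product is a ring of the same five carbons with C3 as its saturated carbon, bearing the silyl group and one hydrogen, and with C8 now a double-bonded carbon bearing one hydrogen. The silyl group and the bromine stand on adjacent carbons in the reactant; in the product C8 lies between C3 and C4. Electronic energies in the gas phase, barriers from the reactant at its lowest located minimum; both levels on geometries from B3LYP-D3(BJ)/def2-SVP. 12.4 kcal/mol at M06-2X/def2-TZVP, 13.2 kcal/mol at ωB97M-V/def2-TZVP: this step's barrier moves by +0.8 kcal/mol between the two. Among the 212 steps of its class computed alike the median move is +1.0 kcal/mol; between +0.7 kcal/mol and +1.1 kcal/mol lie eight of ten: this step lies inside that span. For a next step of this class computed alike: add the class's median to the barrier at M06-2X/def2-TZVP and allow for 0.3 kcal/mol: so near the sum came to the barrier at ωB97M-V/def2-TZVP in eight of ten or more of these steps. Held against this step: the sum, 13.4 kcal/mol, lies 0.2 kcal/mol from the barrier at ωB97M-V/def2-TZVP, 13.2 kcal/mol: inside the allowance.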